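How far along its path does the saddle point of this step lie, and how does it stand among the steps of its class? The answer starts from the groups on and next to the reacting atoms, which can be read off the reaction as drawn: `CO[C:8]1=[CH:4][CH2:5]N(C(C)=O)[CH2:1]1>>CO[c:8]1[cH:4][cH:5]n(C(C)=O)[cH:1]1.[H][H]`. An acetyl group sits on the ring nitrogen, and a methoxy group sits on C8. The reactant, `COC1=CCN(C(C)=O)C1`, is a ring of four carbons and one nitrogen with one carbon-carbon double bond in it, and the products are `COc1ccn(C(C)=O)c1` and dihydrogen, `[H][H]`. The step drawn here, read from left to right, is a loss of dihydrogen from a five-membered ring (a 1,4-elimination across the ring).

Now the account, atom by atom. C5 and C1 are the two carbons that give up hydrogen, H5 from C5 and H1 from C1. Each of them is a methylene carbon in the reactant, so each holds a second hydrogen that stays in place, and each is bonded directly to the nitrogen that bears the acetyl group. The carbonyl carbon of that group is therefore two bonds from C5 and two bonds from C1. On the carbon side the two have different neighbours. C1 is bonded to C8, the carbon with the methoxy group, and the oxygen of that group is two bonds from C1. C5 is bonded to C4, which bears one hydrogen and no other group. C4 and C8 are the two ends of the double bond in the reactant.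

Three bonds form or break as drawn. H5-H1 forms, and it is the one new bond of the step. H5-C5 breaks and C1-H1 breaks in the same step, and the two hydrogens leave as one molecule of dihydrogen. The carbon skeleton answers with a shift of its double bonds. C5-C4 rises to a double bond, C8-C1 rises to a double bond, and C4-C8 drops to a single bond. The product ring keeps all five of its atoms. C1, C4 and C5 each carry one hydrogen there, C8 still bears the methoxy group, and the nitrogen still bears the acetyl group. Both substituents are drawn alike on the two sides of the reaction.

Energies are electronic, at B3LYP-D3(BJ)/def2-SVP in the gas phase, counted from the minimum at the reactant end of the path; how far a bond has come means the share made of its change in Wiberg bond order between the path's two ends. 60.2 kcal/mol is the barrier, +19.7 kcal/mol the reaction energy. At the saddle point H5-H1 measures 1.08 Å (bond order 0.42), H5-C5 measures 1.52 Å (bond order 0.47) and C1-H1 measures 1.53 Å (bond order 0.46). 48%: so far, on the mean, the three forming and breaking bonds have come at the saddle point; over 189 steps of the class, computed alike, the median is 47%, and the middle eight tenths run from 45% to 55%: this step lies inside that span. Halved at the median of their reaction energies, +10.5 kcal/mol, these steps show a median of 45% at the saddle points of the less uphill half and of 48% in the other half: in this class the bonds have come less far at the saddle points of the less uphill steps; this step is of the more uphill half. Its class beside two others computed alike, in the order of their median reaction energies; each gives that median and the median of how far the bonds have come at the saddle points: an addition of a singlet carbene to an alkyne (a cyclopropene forms), 207 steps: -55.8 kcal/mol, 27%; a loss of carbon dioxide from a beta-lactone ([2+2] cycloreversion to an alkene), 170 steps: -14.9 kcal/mol, 59%; this step's class, 189 steps: +10.5 kcal/mol, 47%. A next step of this step's class has 8 points to allow for around the class's median: eight of ten or more of its steps keep within that; less far the less uphill that next step is.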